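`c1cc(C/[C:7](=[O+:9]/[O-:1])[CH2:4]c2ccncc2)ccn1`

What changes between the two sides of this step, atom by atom? Start with the groups at the reacting atoms. C7 has three partners: O9, C4 and a second methylene carbon. C4 is a methylene carbon too: besides C7 it holds H4, another hydrogen and a pyridine ring, attached through the ring carbon opposite the ring nitrogen. The second methylene carbon on C7 bears an identical pyridine ring, attached in the same way. O9 stands between C7 and O1, and O1 is the end of the chain, with no other partner. The step as drawn is `c1cc(C/[C:7](=[O+:9]/[O-:1])[CH2:4]c2ccncc2)ccn1>>c1cc(C/[C:7]([O:9][OH:1])=[CH:4]/c2ccncc2)ccn1`. As drawn, from left to right, this step is a 1,4-shift of a hydrogen from the syn alkyl group of a carbonyl oxide to its end oxygen. On the left stands the carbonyl oxide. C7 is double-bonded to O9, which carries a positive formal charge, and O9 is singly bonded to O1, which carries a negative one. On the right stands a hydroperoxide with no formal charges: O1 ends in a hydrogen, and O9 links it to C7. New on the product side is H4-O1, and H4-C4 is gone: H4 passes from C4 to O1. The chain between the two ends of the shift runs C4, C7, O9, O1. The C4-C7 bond rises to a double bond, and C7-O9 drops to a single bond. That double bond joins C4, which bears the pyridine ring and one hydrogen, to C7, which bears O9 and the second methylene carbon. Both levels are run on one set of geometries, from B3LYP-D3(BJ)/def2-SVP; a reaction energy is the difference between the reactant and the product, each at its lowest located minimum; all energies are electronic energies in the gas phase. At M06-2X/def2-TZVP this step's reaction energy is -21.5 kcal/mol; at ωB97M-V/def2-TZVP it is -19.1 kcal/mol; that is a shift of +2.4 kcal/mol. Within the class, over 62 counted steps, the same change of level shifts the reaction energy by +1.7 kcal/mol in the median, by +1.3 kcal/mol to +2.2 kcal/mol in eight of ten; among those counted, this step lies over that span. Given a further step of the class, add 1.7 kcal/mol to the value at M06-2X/def2-TZVP, and the result estimates its reaction energy at ωB97M-V/def2-TZVP, with a margin of 0.5 kcal/mol, that span's farthest reach from its median; the margin is on the shift between the two levels alone, not on how accurate either level is. On this step: -21.5 kcal/mol plus 1.7 kcal/mol gives -19.8 kcal/mol, against -19.1 kcal/mol at ωB97M-V/def2-TZVP, a gap of 0.7 kcal/mol, outside the margin.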